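Notes to self, starting at the reactant end, where every bond still stands as drawn. The two partners are methanol, `C[OH:3]`, and the chain `[H]/[N:5]=[CH:8]/[N:4]=[N:9]\C`. Read the chain from one end: N5 carries a hydrogen and is double-bonded to C8, C8 is single-bonded to N4, N4 is double-bonded to N9, and N9 carries a methyl group. The product is `C[N:9](/[N:4]=[CH:8]\[NH2:5])[O:3]C`.

Comparing the two sides atom by atom gives the list of changes. O3-H3 breaks. N5-H3 forms, which turns N5 into an amino nitrogen. N9-O3 forms, so the methoxy oxygen ends up on the nitrogen that already holds the methyl group. Inside the chain the double bonds shift by one position: N9-N4 drops to a single bond, C8-N4 rises to a double bond, and N5-C8 drops to a single bond. Counting H3, O3, N9, N4, C8 and N5 around, the reacting atoms form a ring of six at the transition state.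

Questions to carry along the path. Where in the stretch of bond changes does the transition state lie? Does H3 leave O3 and arrive at N5 in one motion, or in two separate ones? How high is the barrier?

Two conventions to pin down, so that I can reread this later. On wording: by bond order is meant the Wiberg bond order in the IAO basis, by charge the IAO charge. On energies: unless something else is named, an energy here is an electronic energy at B3LYP-D3(BJ)/def2-SVP in the gas phase, and a barrier is counted from the complex of the two partners.

Now walk the path. The thing to look at in the opening part of the stretch is H3 between its two neighbours, and the gap from O3 to N9. The calculation finds that at 25% of the stretch of the path in which the bonds change the electronic energy at B3LYP-D3(BJ)/def2-SVP in the gas phase is 16.7 kcal/mol above the complex of the two partners, with N5-H3 at 1.56 Å (bond order 0.22), N9-O3 at 2.14 Å (0.17), O3-H3 at 1.02 Å (0.66).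

Next thing to locate is the top. Going by the computed path, the transition state comes at 44% of the stretch of the path in which the bonds change. The height there comes out as a barrier of 23.5 kcal/mol in electronic energy above the complex of the two partners at B3LYP-D3(BJ)/def2-SVP in the gas phase. Single points on the same geometries give a barrier of 31.1 kcal/mol in electronic energy above the complex of the two partners at ωB97M-V/def2-TZVP//B3LYP-D3(BJ)/def2-SVP in the gas phase.

Then the question about the hydrogen. For its two bonds, along the path N5-H3 and O3-H3 change together.

What remains is the product end. Look at where H3 now sits, and at how close O3 has come to N9: at 100% of the stretch of the path in which the bonds change the electronic energy at B3LYP-D3(BJ)/def2-SVP in the gas phase is 8.0 kcal/mol above the complex of the two partners, with N5-H3 at 1.02 Å (bond order 0.83), N9-O3 at 1.53 Å (0.85), O3-H3 at 1.79 Å (0.07).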